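What the forecaster could see was the reaction as drawn, `C/[N+:3]([CH2-:5])=[CH:4]/c1ccc(F)cc1.FC(F)(F)[CH:2]=[CH2:8]>>C[N:3]1[CH2:5][C@H:2](C(F)(F)F)[CH2:8][C@@H:4]1c1ccc(F)cc1`, and it saw no number from any calculation. As drawn, from left to right, this step is a 1,3-dipolar cycloaddition of an azomethine ylide to an alkene. Partner A is `[CH2-:5]/[N+:3](C)=[CH:4]\c1ccc(F)cc1`, which bears N3, C4 and C5, and partner B is `[CH2:8]=[CH:2]C(F)(F)F`, which bears C2 and C8.

Start with the drawing. In partner A, N3 carries a formal positive charge, a methyl group, a double bond to C4 and a single bond to C5. C5 is a methylene end with a formal negative charge, and C4 bears the fluorinated aryl ring. In partner B, C2 carries the trifluoromethyl group and is double-bonded to the terminal carbon C8. Two bonds form, C4-C8 and C5-C2. C8-C2 drops to a single bond, and so does C4-N3. A five-membered ring closes through N3.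

The forecaster reasoned that both ends of the ylide would be very rich in electrons. It thought that the trifluoromethyl group would pull electron density out of the alkene. It concluded that the two partners would be well matched. The forecaster expected the barrier from the complex to come mainly from lost rotational and translational freedom, with a small electronic cost on top.

For the lengths, the forecaster reasoned that C5 would be the better nucleophile and that C2 would be the poorer electrophile. It reasoned that C4 would be the poorer nucleophile and that C8 would be the better electrophile. The forecaster concluded that each pairing would mix a good factor with a bad one, and it expected the two forming bonds to have similar lengths. It guessed that C5-C2 would be slightly shorter because the lighter ylide end could approach more closely. Both distances should stay long, the forecaster argued. It pictured an early transition state for a ring-forming step, with the dipole only starting to pyramidalise.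

Now to the calculation. The level is ωB97M-V/def2-TZVP//B3LYP-D3(BJ)/def2-SVP in the gas phase, the energies are given in free energy (low modes after Grimme, 1 atm) and a barrier is counted from the complex of the two partners, unless something else is named. How high is the climb? The calculation gives a 3.5 kcal/mol barrier in free energy (low modes after Grimme, 1 atm) above the complex of the two partners at ωB97M-V/def2-TZVP//B3LYP-D3(BJ)/def2-SVP in the gas phase. The blind forecast of 13.5 kcal/mol for the barrier in free energy (low modes after Grimme, 1 atm) above the complex of the two partners at ωB97M-V/def2-TZVP//B3LYP-D3(BJ)/def2-SVP in the gas phase lies 10.0 kcal/mol over the calculated value. For the step as a whole, the calculation reports a reaction energy that comes to -59.9 kcal/mol in free energy (low modes after Grimme, 1 atm) between the minima at the two ends of the path at ωB97M-V/def2-TZVP//B3LYP-D3(BJ)/def2-SVP in the gas phase.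

Next come the two new bonds. The optimised structure has C4-C8 measuring 2.49 Å at the transition state. The forecast of 2.30 Å for C4-C8 is 0.19 Å shorter than the calculated value. Turning to the bond at C2, the same structure has C5-C2 measuring 2.49 Å. The forecast of 2.24 Å for C5-C2 is 0.25 Å shorter than the calculated value. C4-C8 at the transition state, 2.49 Å, and C5-C2, 2.49 Å, are about the same. For comparison, the closed ring has C4-C8 measuring 1.56 Å at the product end of the path and C5-C2 measuring 1.56 Å.

What is happening to the electrons and to the shapes of the partners at this point? By bond order is meant the Wiberg bond order in the IAO basis, by charge the IAO charge, at B3LYP-D3(BJ)/def2-SVP. Partner A has given up 0.17 e of charge at the transition state, and partner B has taken up 0.17 e of charge at the transition state. Each partner pays for its change of shape: the electronic distortion energy of partner B at B3LYP-D3(BJ)/def2-SVP in the gas phase, 4.7 kcal/mol, is smaller than that of partner A, 6.2 kcal/mol. Set against that cost stands an electronic interaction energy of -17.5 kcal/mol between the two distorted partners at the transition state at B3LYP-D3(BJ)/def2-SVP in the gas phase.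

The bonds of the starting framework show a C4-N3 bond order of 1.28 at the transition state, a C5-N3 bond order of 1.35 and a C8-C2 bond order of 1.66. The new bonds show a C4-C8 bond order of 0.23 and a C5-C2 bond order of 0.22. The path has a single stage, and along the path C5-C2 and C4-C8 change together. The structure has a synchronicity of 1.00 at the transition state, and C4-C8 and C5-C2 are about equally far along at the transition state. On average the two forming bonds stand at 19% of their change in bond order at the transition state. The blind forecast that the transition state would be early holds: this is an early transition state.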